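`C[C:3](=O)[O:2]/[CH:9]=[C:4](/CC#N)[C:5](C)=[O:8]>>C[C:3](=O)[O:8]/[C:5](C)=[C:4](/CC#N)[CH:9]=[O:2]`

`C[C:3](=O)[O:2]/[CH:9]=[C:4](/OC(F)(F)F)[C:5](C)=[O:8]>>C[C:3](=O)[O:8]/[C:5](C)=[C:4](/OC(F)(F)F)[CH:9]=[O:2]`

Each of the two reactions drawn here, read from left to right, is a 1,5-shift of an acyl group between the two oxygens of an enol ester of a 1,3-dicarbonyl compound.

The cyanomethyl member and the trifluoromethoxy member share one reacting frame: the carbonyl carbon C3 of an acetyl group is bonded to the enol oxygen O2, O2 to C9, which bears one hydrogen, and C9 by a double bond to C4. C4 is also bonded to C5, the carbon of a ketone that carries a methyl group and the carbonyl oxygen O8. In both reactions the bond O8-C3 forms and the bond O2-C3 breaks, and the acetyl group ends on O8. In the same step C5-C4 rises to a double bond, C9-O2 rises to a double bond, O8-C5 drops to a single bond and C4-C9 drops to a single bond. The one changed group stands on C4: a cyanomethyl group in the cyanomethyl member, a trifluoromethoxy group in the trifluoromethoxy member. C4 lies between C9 and C5, two bonds from each of O2 and O8, and neither O8-C3 nor O2-C3 touches it. Each product is an enol acetate with O8 on C5, which keeps its methyl group. C4 there carries the changed group and an aldehyde, with C9 as the aldehyde carbon and O2 as its oxygen.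

Gaps of 1.0 kcal/mol or less are left uncalled; one set of geometries, from B3LYP-D3(BJ)/def2-SVP, serves both levels; the two barriers have the same kind of zero: the reactant at its lowest located minimum; electronic energy and the gas phase apply to every barrier here.

At B3LYP/def2-SVP the calculation gives 19.6 kcal/mol for the cyanomethyl member and 15.6 kcal/mol for the trifluoromethoxy member; the trifluoromethoxy member's is the lower by 4.0 kcal/mol.

The cyanomethyl member comes to a barrier of 18.0 kcal/mol at B3LYP-D3(BJ)/def2-SVP, the trifluoromethoxy member to one of 13.8 kcal/mol: the two lie 4.2 kcal/mol apart, and the trifluoromethoxy member has the lower barrier.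

Between B3LYP/def2-SVP and B3LYP-D3(BJ)/def2-SVP the two barriers move by -1.6 kcal/mol (the cyanomethyl member) and -1.8 kcal/mol (the trifluoromethoxy member); the gap, the trifluoromethoxy member's barrier less the cyanomethyl member's, goes from -4.0 kcal/mol to -4.2 kcal/mol: a move of 0.2 kcal/mol.

For the 311 pairs counted in this class, which 235 reactions make up, barriers move by 0.6 kcal/mol in the median, gaps by 0.2 kcal/mol, each taken without its sign; in eight of ten pairs the gap moves by 1.0 kcal/mol at most; among the 179 pairs with a called gap at B3LYP/def2-SVP the order is the same at B3LYP-D3(BJ)/def2-SVP for 159, the other way round for none and too close to call for 20; this pair is among those counted.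

As for a further pair of this class, the gap at B3LYP-D3(BJ)/def2-SVP is estimated as the gap at B3LYP/def2-SVP, plus or minus 1.0 kcal/mol in eight cases of ten; a single barrier is another matter: its median move, 0.6 kcal/mol, is at least twice the gap's, 0.2 kcal/mol; the 1.0 kcal/mol comes from the spread of the gaps' moves and says nothing of the error of either level.

The gap of this pair moves by 0.2 kcal/mol, which lies within the 1.0 kcal/mol that covers eight cases of ten; the trifluoromethoxy member has the lower barrier at B3LYP/def2-SVP and at B3LYP-D3(BJ)/def2-SVP alike: the order holds.

How often such an estimate holds was counted on some computed cases of the class; for further cases it may hold less often.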